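I start with what is drawn. The reactant is `CC(N)(O)C(N)(O)C(=O)O`, with labels `NC(O)([C:8](O)=[O:5])[C:4](N)([OH:9])[CH3:2]`. C4 carries an amino group, the hydroxyl group made of O9 and H9, and the methyl carbon C2. Its neighbour is an unlabelled carbon that bears an amino group and a hydroxyl group of its own. That same carbon carries C8. C8 is the carbon of a carboxylic acid group, and O5 is its doubly bonded oxygen.

Now the product, `NC(O)([C:8](O)([OH:5])[CH3:2])[C:4](N)=[O:9]`. The methyl carbon has changed its seat. C2-C4 breaks. C8-C2 forms. The hydrogen moves as well. O9-H9 breaks. O5-H9 forms. C4-O9 rises to a double bond, which leaves an amide at C4. C8-O5 drops to a single bond, which leaves C8 with two hydroxyl groups and the methyl group. I count the reacting atoms around: C2, C4, O9, H9, O5, C8. At the transition state they make a ring of six atoms.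

What would one say from the structures alone? The forecaster reasoned that a plain methyl group could do nothing to steady a bridged arrangement while it migrates. It reasoned that the hydrogen would have to cross in a cramped ring with no catalyst to help. An uncatalysed alkyl shift in a neutral molecule should therefore cost a great deal of energy. On the hydrogen, the forecaster thought that H9 leans toward O5 from the outset. It expected O5-H9 to tighten while the methyl group migrates. It expected O9-H9 to give way only once C4 had enough carbonyl character to release the hydrogen, so O5-H9 should change before O9-H9. The forecaster argued that the heavy atoms should move ahead of the hydrogen. The transition state should then be late, and the path should run in two stages over a single saddle point.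

Now I walk the path. Two conventions come before any number. For the energies, the level is B3LYP-D3(BJ)/def2-SVP in the gas phase and the energies are given in electronic energy, unless something else is named; a barrier is counted from the minimum at the reactant end of the path. For the bonds, by bond order is meant the Wiberg bond order in the IAO basis, by charge the IAO charge.

I look at the reactant end of the stretch and ask where the methyl carbon and the hydrogen stand. 2% into the stretch of the path in which the bonds change, the electronic energy at B3LYP-D3(BJ)/def2-SVP in the gas phase stands at 30.4 kcal/mol above the minimum at the reactant end of the path; C8-C2 is 2.56 Å long (bond order 0.02), O5-H9 is 1.78 Å long (0.08), C2-C4 is 1.84 Å long (0.82), O9-H9 is 0.97 Å long (0.78).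

Next I want the region of the top. I watch the two bonds to C2 and the two bonds to H9. 49% into that stretch the energy stands at 54.8 kcal/mol; C8-C2 is 2.22 Å long (bond order 0.38), O5-H9 is 1.54 Å long (0.20), C2-C4 is 2.35 Å long (0.23), O9-H9 is 1.03 Å long (0.65).

Where is the saddle point itself? The transition state comes at 45% of the stretch of the path in which the bonds change. On its position: the blind forecast that the transition state would be late does not hold: judged by how far the bond changes have come, the transition state is early.

How high is the top? The path has a barrier in electronic energy above the minimum at the reactant end of the path at B3LYP-D3(BJ)/def2-SVP in the gas phase that comes to 55.1 kcal/mol. A second treatment on the same geometries yields a barrier in electronic energy above the minimum at the reactant end of the path at ωB97M-V/def2-TZVP//B3LYP-D3(BJ)/def2-SVP in the gas phase that comes to 60.9 kcal/mol. The blind forecast of 45.0 kcal/mol for the barrier in electronic energy above the minimum at the reactant end of the path at B3LYP-D3(BJ)/def2-SVP in the gas phase came out 10.1 kcal/mol too low.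

Then the sequence. I take the breaking carbon-carbon bond against the hydroxyl bond. Along the path C2-C4 changes before O9-H9. For the new bond to oxygen, along the path O5-H9 lags behind C2-C4. What of the two bonds to H9 against each other? The blind forecast that O5-H9 would change before O9-H9 along the path does not hold: along the path O9-H9 and O5-H9 change together.

One question is left, the shape of the whole path. As to that, the forecast that the path would run in two stages does not hold: the path has a single stage.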